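What could the forecaster see, and what could it not? It had the structures and the list of bonds that change, and it had no number from the calculation. The step as drawn runs `[Cl:7][C:9][Cl:1].CC(=O)[C:3]#[C:2]C(C)(C)C>>CC(=O)[C:3]1=[C:2](C(C)(C)C)[C@:9]1([Cl:7])[Cl:1]`.

The step drawn here, read from left to right, is an addition of a singlet carbene to an alkyne (a cyclopropene forms).

Partner A is `[Cl:7][C:9][Cl:1]`, which bears Cl1, Cl7 and C9, and partner B is `CC(=O)[C:3]#[C:2]C(C)(C)C`, which bears C2 and C3. Partner B carries a ketone group on C3 and a tert-butyl group on C2. The new bonds are C9-C3 and C9-C2, and C3-C2 goes from the triple bond of the alkyne to the double bond of the ring. The product as drawn holds a three-membered ring. The drawing leaves the rest open. How long are the forming bonds at the transition state? How far has the step gone by then? How high is the barrier?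

The forecaster reasoned that the carbene would be electrophilic, with donation from the triple bond into its empty orbital as the main interaction. It reasoned that the ketone on C3 would pull electron density out of the triple bond and that the tert-butyl group on C2 would encumber the approach. The forecaster expected both effects to raise the barrier. For the geometry, one would expect a nonsymmetric approach of the carbene to the triple bond. It reasoned, mistakenly, that negative charge would build on the nearer carbon (attack by an electrophilic carbene instead builds positive charge on the farther one), and from that premise that C3 would be the nearer carbon since the carbonyl beside it could spread the negative charge. The forecaster expected the tert-butyl group to push the carbene away from C2 as well. C9-C3 should then be the shorter forming bond and C9-C2 the longer one. The forecaster concluded that both distances would stand above their ring values and that the transition state would be early.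

Each link of that chain needs checking. The question to settle now is what distance separates C9 from each end of the triple bond. The optimised structure has C9-C3 at 2.64 Å at the transition state. The forecast of 2.15 Å for C9-C3 came out 0.49 Å too short. Now the other end of the triple bond, where the calculation places C9-C2 at 2.34 Å. The forecast of 2.55 Å for C9-C2 came out 0.21 Å too long. Set side by side, C9-C2 at the transition state, 2.34 Å, is shorter than C9-C3, 2.64 Å. Where do these bonds end up? The path closes with C9-C3 at 1.46 Å at the product end of the path and C9-C2 at 1.46 Å.

A distance is only a distance, and the sceptic still has to ask how much bond exists there. For that question, bond orders are Wiberg bond orders in the IAO basis and charges are IAO charges, at B3LYP-D3(BJ)/def2-SVP. The forming bonds carry a bond order of 0.16 for C9-C3 at the transition state and a bond order of 0.18 for C9-C2. What remains of the triple bond? The calculation has a bond order of 2.53 for C3-C2. What of the bonds from C9 to the two chlorines? They stand at a bond order of 1.28 for Cl7-C9 and a bond order of 1.21 for C9-Cl1.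

How far along the way are the forming bonds? C9-C3 has made 13% of its change in bond order, and C9-C2 has made 17% of its change in bond order. On average the two forming bonds stand at 15% of their change in bond order. At the transition state, C9-C2 and C9-C3 are about equally far along. Then there is the place of this point on the path. The blind forecast that the transition state would be early holds: the transition state is early. The path runs in two stages through a single transition state, with no minimum between them.

Has charge moved between the partners by this point? Partner A has taken up 0.09 e of charge at the transition state, and partner B has given up 0.09 e of charge at the transition state.

Height remains the open question, and it needs a convention. Here energies are given in electronic energy at ωB97M-V/def2-TZVP//B3LYP-D3(BJ)/def2-SVP in the gas phase, unless something else is named, and a barrier is counted from the complex of the two partners. The two ends of the path lie apart by a reaction energy of -64.4 kcal/mol in electronic energy between the minima at the two ends of the path at ωB97M-V/def2-TZVP//B3LYP-D3(BJ)/def2-SVP in the gas phase. The climb to the saddle point comes out as a barrier of 3.9 kcal/mol in electronic energy above the complex of the two partners at ωB97M-V/def2-TZVP//B3LYP-D3(BJ)/def2-SVP in the gas phase. The blind forecast of 8.0 kcal/mol for the barrier in electronic energy above the complex of the two partners at ωB97M-V/def2-TZVP//B3LYP-D3(BJ)/def2-SVP in the gas phase came out 4.1 kcal/mol too high.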